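In `C[C:4]#[N+:3][CH-:5][C:1](CC#N)=[CH2:9]>>C[C:4]1=[N:3][CH:5]=[C:1](CC#N)[CH2:9]1` the bond to be made is C4-C9, and no bond has to be broken. As drawn, from left to right, this step is a 1,5-electrocyclisation of a C-vinyl nitrile ylide. The reactant is an open chain with formal charges of opposite sign on neighbouring atoms: plus on N3, minus on C5. N3 is triply bonded to C4, which carries a methyl group. C5 bears one hydrogen and is singly bonded to C1. C1 carries a cyanomethyl group and is doubly bonded to C9, a methylene end. The product is a neutral five-membered ring of one nitrogen atom and four carbon atoms. The new bond C4-C9 joins the methyl-bearing carbon to the methylene end. In the product C4-N3 is a double bond, C5-C1 rises to a double bond and C1-C9 drops to a single bond. C9, with its two hydrogens, is the one ring atom outside any double bond. Only the level of the energy changes: the geometries are those of B3LYP-D3(BJ)/def2-SVP; electronic energies in the gas phase are used throughout; by reaction energy is meant the difference between the reactant and the product, each at its lowest located minimum. For this step the calculation gives a reaction energy of -41.4 kcal/mol at B3LYP-D3(BJ)/def2-SVP and of -51.1 kcal/mol at ωB97M-V/def2-TZVP; the shift is -9.7 kcal/mol. Within the class, over 99 counted steps, the shift has its median at -8.9 kcal/mol; -9.8 kcal/mol to -7.5 kcal/mol holds eight of ten; this step is among those counted and lies inside that span. For a further step in this class, the estimate of the reaction energy at ωB97M-V/def2-TZVP is the value at B3LYP-D3(BJ)/def2-SVP less 8.9 kcal/mol; the margin is 1.4 kcal/mol, that span's farthest reach from its median; it is the shift's spread that the margin measures: how near either level comes to the true value is another matter. Worked on this step, -41.4 kcal/mol less 8.9 kcal/mol makes -50.3 kcal/mol; at ωB97M-V/def2-TZVP the calculation gives -51.1 kcal/mol, a gap of 0.8 kcal/mol, inside the margin.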